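`O=[C:5]1[C@H:2]2[CH:4]=[C:1](C(F)(F)F)[C@@H:9]([O:3]1)[C:11](c1ncco1)=[CH:8]2`

Read the drawing. C9 is a bridgehead that carries the ring oxygen O3, and it stands between C1, which bears the trifluoromethyl group, and C11, which bears the oxazolyl ring. The other bridgehead, C2, carries the carbonyl carbon C5 and stands between C4 and C8. C4 is drawn double-bonded to C1, and C8 double-bonded to C11. O3 and C5 make up the bridge between C9 and C2, and the carbonyl oxygen sits on C5.

The step as drawn: `O=[C:5]1[C@H:2]2[CH:4]=[C:1](C(F)(F)F)[C@@H:9]([O:3]1)[C:11](c1ncco1)=[CH:8]2>>O=[C:5]=[O:3].FC(F)(F)[c:1]1[cH:4][cH:2][cH:8][c:11](-c2ncco2)[cH:9]1`

As drawn, from left to right, this step is a retro-Diels-Alder loss of carbon dioxide from the bicyclic adduct of a 2-pyrone and an alkyne.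

Two bonds break as drawn, C2-C5 and C9-O3. C5 and O3 leave as carbon dioxide, and the remaining carbons make up the benzene ring of the second product, with the trifluoromethyl and oxazolyl groups on it.

From the structures one would expect the two scissions to run out of step. The forecaster reasoned that the carbon-oxygen bond was the weaker one. It reasoned that electron deficiency at C9 would spread into the diene and the oxazolyl group, but was mistaken about that group: conjugation carries the deficiency to C4 and C8, not to C11 or the oxazolyl ring on it. The forecaster expected C9-O3 to lengthen clearly ahead of C2-C5. The forecaster thought both motions would pass through a single transition state in one stage. The step should be strongly downhill with a benzene ring gained and carbon dioxide released. The forecaster inferred that so downhill a step would reach its transition state early. The forecaster judged that the same gain would keep the barrier within thermal reach.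

Now along the path. Barriers are counted from the minimum at the reactant end of the path; unless something else is named they are given in electronic energy, in the gas phase, at B3LYP-D3(BJ)/def2-SVP. Bond orders are Wiberg bond orders in the IAO basis and charges are IAO charges.

The bonds to watch are C2-C5 and C9-O3: 26% into the stretch of the path in which the bonds change, the electronic energy at B3LYP-D3(BJ)/def2-SVP in the gas phase stands at 14.5 kcal/mol above the minimum at the reactant end of the path; C2-C5 is 1.73 Å long (bond order 0.70), C9-O3 is 1.81 Å long (0.60).

Where does the transition state lie? The transition state lies at 35% of the stretch of the path in which the bonds change. On the position of the saddle point, the blind forecast that the transition state would be early does not hold: judged by how far the bond changes have come at the transition state, 40% on average (under 40% early, over 60% late), the transition state is central; the per cent of the stretch says where it lies on the way, which is another measure. The blind forecast that the path would run in one stage holds: the path runs in one stage.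

How high is the pass? The calculation gives a barrier of 20.1 kcal/mol in electronic energy above the minimum at the reactant end of the path at ωB97M-V/def2-TZVP//B3LYP-D3(BJ)/def2-SVP in the gas phase. Beside it stands a barrier of 15.7 kcal/mol in electronic energy above the minimum at the reactant end of the path at B3LYP-D3(BJ)/def2-SVP in the gas phase. The blind forecast of 27.0 kcal/mol for the barrier in electronic energy above the minimum at the reactant end of the path at B3LYP-D3(BJ)/def2-SVP in the gas phase lies 11.3 kcal/mol over the calculated value.

And C2-C5 against C9-O3, one after the other or side by side? C9-O3 reaches half of its change at 37% of the stretch of the path in which the bonds change, and C2-C5 reaches half of its change at 47% of that stretch. The blind forecast that C9-O3 would change before C2-C5 along the path has the numbers leaning in its favour: they put C9-O3 ahead, though not by enough on every measure for a firm call.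

Then C2-C5 and C9-O3 once more: 73% into the stretch of the path in which the bonds change, the electronic energy at B3LYP-D3(BJ)/def2-SVP in the gas phase stands at 4.2 kcal/mol below the minimum at the reactant end of the path; C2-C5 is 2.15 Å long (bond order 0.19), C9-O3 is 2.16 Å long (0.10).

The point at 73% of that stretch is not the path's end: its energy stands 49.1 kcal/mol above the minimum at the product end of the path. The step comes with a reaction energy in electronic energy between the minima at the two ends of the path at B3LYP-D3(BJ)/def2-SVP in the gas phase that comes to -53.3 kcal/mol.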